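I start with what the forecaster could see. It had the two drawn structures, the list of bonds that change, the level and the medium. It had no number from the calculation. I want to walk the same way, so I look at the structures too.

The reactant is `C[C:9](=O)[CH2:5]/[C:6](N)=[CH:1]/N`. An acetyl group hangs on a methylene carbon, C5. C5 is joined to C6, which bears an amino group. C6 is doubly bonded to C1, which bears the other amino group. The product is `C[C:9](=O)[C@@:6]1(N)[C@H:1](N)[CH2:5]1`. Now C1, C5 and C6 make a three-membered ring, and the acetyl carbon C9 sits on C6. So C5-C1 forms. C9-C6 forms. C5-C9 breaks. C6-C1 drops to a single bond. The acetyl group moves over by one atom, from C5 to C6, and the ring closes in the same step.

What did the forecaster make of this? The forecaster reasoned that C1 is the attacking end of the enamine and would close onto C5 as C5 gives up its acetyl group. It thought that C6 should turn short of electrons as the enamine's electrons flow toward C1, so that C6 would be the landing site for C9. The forecaster pictured C9 bridging C5 and C6 while the small ring would be close to shut, and it expected poor overlap at both partial bonds. It reasoned that building a cyclopropane from an open chain should cost energy by itself, and that the enamine would give up its conjugation on top. The forecaster concluded that the barrier should be a demanding one. For the geometry, it expected both new bonds to be partly made at a like stage. It guessed C9-C6 to be the longer of the two, since it thought the acetyl shift would trail the ring closure. The forecaster judged that the saddle point should lie midway along the path.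

Now I go through the computed structure bond by bond. The reacting atoms C1, C5, C6 and C9 form a ring of four atoms at the saddle point. I take the ring-closing contact to begin with. The optimised saddle point has C5-C1 at 2.07 Å at the transition state. The forecast of 2.05 Å for C5-C1 came out 0.02 Å too short, which counts as a hit.

Then the migrating carbon. The calculation places C9-C6 at 1.63 Å. On this distance, the forecast of 2.15 Å for C9-C6 came out 0.52 Å too long. I note beside it that C5-C9 at the transition state, 1.55 Å, is shorter than C9-C6, 1.63 Å.

How far have the bonds come? A convention is needed here: bond orders are Wiberg bond orders in the IAO basis and charges are IAO charges, at B3LYP-D3(BJ)/def2-SVP. With that settled, C9-C6 stands at 73% of its change in bond order at the transition state, and C5-C1 stands at 44% of its change in bond order. So the new bonds are less evenly advanced than the forecaster expected. Its guess that C9-C6 would be the longer, trailing bond did not hold. For the bond to be given up, C5-C9 stands at 9% of its change in bond order. I also keep the mean in view: on average the three forming and breaking bonds stand at 42% of their change in bond order. As to where the saddle point lies, the blind forecast that the transition state would be central holds: this is a central transition state.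

What moves in the imaginary mode? The saddle point carries a single imaginary frequency of 361i cm-1. In that motion, of the stretching of the three forming and breaking bonds in the imaginary mode, C5-C1 makes up 79%.

The energy remains. I fix the convention: unless something else is named, an energy here is an electronic energy at M06-2X/def2-TZVP on geometries from B3LYP-D3(BJ)/def2-SVP in the gas phase, and a barrier is counted from the minimum at the reactant end of the path. The two ends of the path are separated by a reaction energy of 10.6 kcal/mol in electronic energy between the minima at the two ends of the path at M06-2X/def2-TZVP//B3LYP-D3(BJ)/def2-SVP in the gas phase. The climb to the saddle point is a barrier in electronic energy above the minimum at the reactant end of the path at M06-2X/def2-TZVP//B3LYP-D3(BJ)/def2-SVP in the gas phase that comes to 64.7 kcal/mol. The blind forecast of 55.0 kcal/mol for the barrier in electronic energy above the minimum at the reactant end of the path at M06-2X/def2-TZVP//B3LYP-D3(BJ)/def2-SVP in the gas phase came out 9.7 kcal/mol too low.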